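Bonds to make and break in `C[Si](C)(C)[N:4]=[N+:6]=[N-:3].NC(=O)[CH:5]=[CH2:2]>>C[Si](C)(C)[N:4]1[N:6]=[N:3][C@@H:5](C(N)=O)[CH2:2]1`: N4-C2 and N3-C5 are the new ones, nothing is severed outright, and N4-N6 and C2-C5 each drop to a single bond. The step drawn here, read from left to right, is a 1,3-dipolar cycloaddition of an azide to an alkene.

Left side, two molecules. One is trimethylsilyl azide, `C[Si](C)(C)[N:4]=[N+:6]=[N-:3]`: a silicon atom with three methyl groups, bonded to N4, which is one end of the azide chain N4, N6, N3. The formal plus charge is on the middle nitrogen N6 and the formal minus charge on the far end, N3. The other is acrylamide, `[CH2:2]=[CH:5]C(N)=O`: C2 is the methylene end of the carbon-carbon double bond, and C5 is the carbon carrying the amide group and one hydrogen.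

Right side, one molecule, `C[Si](C)(C)[N:4]1[CH2:2][C@H:5](C(N)=O)[N:3]=[N:6]1`, a triazoline: a five-membered ring of N4, N6, N3, C5 and C2, with its one double bond between N6 and N3 and no formal charges. Which end lands where: the silicon-bearing N4 is on the methylene carbon C2, and the terminal N3 is on the amide-bearing C5. C5 is a stereocentre in the product, drawn as a single configuration.

The comparison is of electronic energies in the gas phase; reaction energies are differences between the separate, relaxed molecules of the two sides; one set of geometries, optimised at B3LYP-D3(BJ)/def2-SVP, serves both levels. From B3LYP-D3(BJ)/def2-SVP to ωB97M-V/def2-TZVP this step's reaction energy goes from -24.2 kcal/mol to -26.1 kcal/mol; that is a shift of -1.9 kcal/mol. In this class, with 636 steps counted, the median shift is -2.8 kcal/mol, with eight of ten between -3.9 kcal/mol and -1.6 kcal/mol; this step, one of those counted, lies inside that span. Given a further step of the class, the estimate of the reaction energy at ωB97M-V/def2-TZVP is the value at B3LYP-D3(BJ)/def2-SVP less 2.8 kcal/mol, with a margin of 1.2 kcal/mol (how far the span above reaches from its median); it is the shift's spread that the margin measures: how near either level comes to the true value is another matter. Worked on this step, -24.2 kcal/mol less 2.8 kcal/mol makes -27.0 kcal/mol, where ωB97M-V/def2-TZVP gives -26.1 kcal/mol, 0.9 kcal/mol away, inside the margin.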